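`C[n:2]1[nH][c:3](O)[c:5](N)[c:1]1=[O:9]`

Four atoms make up the ring in which everything here happens: N2, C1, C5 and C3. In the reactant `C[n:2]1[nH][c:3](O)[c:5](N)[c:1]1=[O:9]` they belong to a five-membered ring. N2 carries a methyl group and is bonded to the carbonyl carbon C1, whose oxygen is O9. C1 is bonded to C5, the carbon with the amino group, and C5 is bonded to C3, the carbon with the hydroxyl group. C3 and N2 are not bonded to each other; the ring nitrogen that bears a hydrogen stands between them.

The product is `C[N:2]1N[C@:3]1(O)[C:5](N)=[C:1]=[O:9]`. What has to happen can be read off the two drawings. N2-C3 forms, and this closes a three-membered ring of N2, the other nitrogen and C3. N2-C1 breaks, and this opens the five-membered ring. C1 is then held only by C5 and O9, drawn with a double bond on each side. C3-C5 drops to a single bond, and C1-C5 rises to a double bond. In effect N2 moves from C1 to C3 across the ring of four.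

A sceptic wants several things settled. Where do the atoms stand at the start of the stretch in which the bonds change, and what is the energy there? Where on that stretch does the transition state lie? How high is it? Do the bonds change in one go or in separate stages? What does the far end look like?

Two conventions come before any number. On the energies, unless something else is named, an energy here is an electronic energy at B3LYP-D3(BJ)/def2-SVP in the gas phase, and a barrier is counted from the minimum at the reactant end of the path. On the bonds, bond orders are Wiberg bond orders in the IAO basis.

Now the start of the stretch, with the eye on the distance from N2 to C3 across the ring and on the bond that still ties N2 to C1. The calculation finds that at 1% of the stretch of the path in which the bonds change the electronic energy at B3LYP-D3(BJ)/def2-SVP in the gas phase is 22.0 kcal/mol above the minimum at the reactant end of the path, with N2-C3 at 2.25 Å (bond order 0.03), N2-C1 at 1.46 Å (0.97).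

What is next to be known is the position of the top. According to the calculation, the transition state comes at 61% of the stretch of the path in which the bonds change. How is that position to be judged? Here judged by how far the bond changes have come, the transition state is central.

What of each of the two bonds at N2 on its own? For the new bond, N2-C3 reaches half of its change at 60% of the stretch of the path in which the bonds change. For the old bond, N2-C1 reaches half of its change at 57% of that stretch. As to the shape of the whole change, along the path the bonds change in one stage.

How high is the top, then? The calculation gives a barrier of 86.3 kcal/mol in electronic energy above the minimum at the reactant end of the path at B3LYP-D3(BJ)/def2-SVP in the gas phase. On the same geometries, a second treatment gives a barrier of 83.4 kcal/mol in electronic energy above the minimum at the reactant end of the path at ωB97M-V/def2-TZVP//B3LYP-D3(BJ)/def2-SVP in the gas phase.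

The last thing to look at is the far end, where N2 belongs to the three-membered ring and C1 is part of the open chain. The calculation finds that at 100% of the stretch of the path in which the bonds change the electronic energy at B3LYP-D3(BJ)/def2-SVP in the gas phase is 69.1 kcal/mol above the minimum at the reactant end of the path, with N2-C3 at 1.44 Å (bond order 0.91), N2-C1 at 2.39 Å (0.08).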